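`O=[c:6]1[o:7][c:4](-c2ccccc2)[n:8][n:2]1-c1ccc(F)cc1`

Take the two bonds C4-O7 and N2-C6 and read them off the drawing: `O=[c:6]1[o:7][c:4](-c2ccccc2)[n:8][n:2]1-c1ccc(F)cc1>>O=[C:6]=[O:7].Fc1ccc([N-:2][N+:8]#[C:4]c2ccccc2)cc1`. As drawn, from left to right, this step is a loss of carbon dioxide from a 1,3,4-oxadiazol-2(3H)-one to a nitrile imine.

What do you have on the left? One molecule, `O=[c:6]1[o:7][c:4](-c2ccccc2)[n:8][n:2]1-c1ccc(F)cc1`, a five-membered ring that runs C6, O7, C4, N8, N2 and back to C6. What sits on those ring atoms? C6 carries a carbonyl oxygen, which has no label, C4 carries a phenyl group, and N2 carries a phenyl ring with fluorine para to the nitrogen. N8 and O7 carry nothing beyond their ring neighbours. And on the right? You have two separate molecules: `O=[C:6]=[O:7]`, carbon dioxide, built from C6, O7 and the carbonyl oxygen, and `Fc1ccc([N-:2][N+:8]#[C:4]c2ccccc2)cc1`, an open chain of C4, N8 and N2 with the phenyl group at the C4 end and the fluorinated ring at the N2 end. Which bonds are gone? C4-O7 breaks and N2-C6 breaks; those two cuts open the ring in two places and part the two products. Which bonds are new? Between atoms that were unbonded on the left, you find none. What you do find is a change of drawn order. C6-O7, single in the ring, rises to a double bond in carbon dioxide. C4-N8, double in the ring as you draw it, is a triple bond in the open chain. Now look at the formal charges: the left side has none, and on the right N2 bears a negative charge and N8 a positive one.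

Electronic energies in the gas phase are used throughout; a reaction energy is the difference between the separate, relaxed molecules of the two sides; one set of geometries, optimised at B3LYP-D3(BJ)/def2-SVP, serves both levels. This step's reaction energy reads 38.9 kcal/mol at B3LYP/def2-SVP and 44.1 kcal/mol at B3LYP-D3(BJ)/def2-SVP; the shift is +5.2 kcal/mol. For this class (111 counted steps), shifts run from +3.9 kcal/mol to +5.1 kcal/mol in eight cases of ten, with a median of +4.6 kcal/mol; among those counted, this step lies over that span. On a further step of the class, the estimate of the reaction energy at B3LYP-D3(BJ)/def2-SVP is the value at B3LYP/def2-SVP plus 4.6 kcal/mol, usually to within 0.7 kcal/mol, as far as that span reaches from the median; the margin is on the shift between the two levels alone, not on how accurate either level is. Applied to this step, the rule turns 38.9 kcal/mol into 43.5 kcal/mol (plus 4.6 kcal/mol); at B3LYP-D3(BJ)/def2-SVP the calculation gives 44.1 kcal/mol; the difference, 0.6 kcal/mol, is inside the margin; a step beyond the span's end nearer the median can still lie inside the margin, which is the span's longer side.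

How often such an estimate holds was counted on some computed cases of the class; for further cases it may hold less often.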